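I start with the drawing: `Clc1cccc([C:4](=[CH:1]/[CH:10]=[CH2:8])/[CH:9]=[CH:3]\[CH3:5])c1>>Clc1cccc([C:4](/[CH:1]=[CH:10]\[CH3:8])=[CH:9]/[CH:3]=[CH2:5])c1`. A phenyl ring bearing chlorine sits on C4. C4 stands in the middle of an open chain of seven carbons: C5, C3, C9, C4, C1, C10, C8. It lies three bonds from each end of that chain. One end, C5, is a methyl group next to the C3-C9 double bond. The other end, C8, is a methylene end, doubly bonded to C10. Neither end carries a substituent of its own.

Now I track the atoms. H5 starts on C5 and finishes on C8. So H5-C5 breaks and H5-C8 forms. The chain has to rearrange its double bonds as well. C5-C3 rises to a double bond, and C3-C9 drops to a single bond. C9-C4 rises to a double bond, and C4-C1 drops to a single bond. C1-C10 rises to a double bond, and C10-C8 drops to a single bond. I strip the labels and compare the two sides: `C=C/C=C(\C=C/C)c1cccc(Cl)c1` on the left, `C=C/C=C(\C=C/C)c1cccc(Cl)c1` on the right. The two strings are identical.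

The step drawn here, read from left to right, is a [1,7]-sigmatropic hydrogen shift.

Two questions stay open. How high is the barrier for this shift? How far does that number differ from level to level?

The saddle point and the minima on both sides were optimised at B3LYP-D3(BJ)/def2-SVP, in the gas phase. Every other level here is a single point on those geometries. I fix the convention now: barriers are counted from the reactant at its lowest located minimum; unless something else is named they are given in electronic energy, in the gas phase, at B3LYP-D3(BJ)/def2-SVP.

I begin with the level of the geometry. H5 faces a barrier in electronic energy above the reactant at its lowest located minimum at B3LYP-D3(BJ)/def2-SVP in the gas phase that comes to 21.0 kcal/mol. Beside it stands a reaction energy in electronic energy between the separate, relaxed molecules of the two sides at B3LYP-D3(BJ)/def2-SVP in the gas phase that comes to 0.0 kcal/mol.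

I take M06-2X/6-311+G(d,p) next, as a single point. The calculation finds a barrier in electronic energy above the reactant at its lowest located minimum at M06-2X/6-311+G(d,p)//B3LYP-D3(BJ)/def2-SVP in the gas phase that comes to 25.4 kcal/mol. For the two sides I note a reaction energy in electronic energy between the separate, relaxed molecules of the two sides at M06-2X/6-311+G(d,p)//B3LYP-D3(BJ)/def2-SVP in the gas phase that comes to 0.0 kcal/mol. In electronic energy in the gas phase, the change from B3LYP-D3(BJ)/def2-SVP to M06-2X/6-311+G(d,p)//B3LYP-D3(BJ)/def2-SVP raises the barrier, counted from the reactant at its lowest located minimum, by 4.4 kcal/mol.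

Then comes PBE0-D3(BJ)/def2-SVP, again as a single point. For the shift of H5 I now read a barrier in electronic energy above the reactant at its lowest located minimum at PBE0-D3(BJ)/def2-SVP//B3LYP-D3(BJ)/def2-SVP in the gas phase that comes to 19.3 kcal/mol. The two sides are separated by a reaction energy in electronic energy between the separate, relaxed molecules of the two sides at PBE0-D3(BJ)/def2-SVP//B3LYP-D3(BJ)/def2-SVP in the gas phase that comes to 0.0 kcal/mol. In electronic energy in the gas phase, the change from B3LYP-D3(BJ)/def2-SVP to PBE0-D3(BJ)/def2-SVP//B3LYP-D3(BJ)/def2-SVP lowers the barrier, counted from the reactant at its lowest located minimum, by 1.7 kcal/mol.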